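`C[N+:3]([B-:9](F)(F)[CH2:4][C:8](c1ccccc1F)=[CH2:5])=[CH2:6]`

We start with what must change: C5-C6 has to form and C4-B9 has to break, in the step we draw on the board: `C[N+:3]([B-:9](F)(F)[CH2:4][C:8](c1ccccc1F)=[CH2:5])=[CH2:6]>>C[N:3]([B:9](F)F)[CH2:6][CH2:5][C:8](c1ccccc1F)=[CH2:4]`. As drawn, from left to right, this step is a transfer of the allyl group from boron to the imine carbon within the adduct of an allylborane with an imine, over a ring of six, giving an aminoborane.

Let us read the left side slowly. B9 carries two fluorines and C4, and it is bonded to N3. N3 carries a methyl group and is doubly bonded to C6. C4 is joined to C8, which bears the fluorophenyl ring and is doubly bonded to C5. The atoms C4, B9, N3, C6, C5 and C8 make up the ring of the step. On the right, C8-C4 rises to a double bond, C5-C8 drops to a single bond, and N3-C6 drops to a single bond.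

Three questions stand on the board. Does anything sit between the two ends of the path? Which of C5-C6 and C4-B9 moves first? And how close to the reactant does the saddle point lie?

The path runs in one stage. At the saddle point the six atoms lie in a chair, with lengths of 2.11 Å for C5-C6 and 1.75 Å for C4-B9 at the transition state. For scale, we set beside these C4-B9 measuring 1.65 Å at the reactant end of the path and C5-C6 measuring 1.54 Å at the product end of the path.

How far has each bond come? By bond order is meant the Wiberg bond order in the IAO basis, by charge the IAO charge, at B3LYP-D3(BJ)/def2-SVP. C5-C6 has covered 39% of the way to its product bond order at the transition state, and C4-B9 has covered 21% of the way to its product bond order. Along the path C5-C6 changes before C4-B9. The two forming and breaking bonds have made 30% of their change in bond order on average at the transition state, and the saddle point is early.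

What of the bonds beside these two? The same point carries a bond order of 1.20 for C8-C4 at the transition state, a bond order of 1.45 for C5-C8 and a bond order of 1.44 for N3-C6.

What moves as the system crosses? The calculation finds a single imaginary frequency of 291i cm-1, and of the stretching of the two forming and breaking bonds in the imaginary mode, C5-C6 makes up 89%.

Now the height of the step. Energies are given in electronic energy at ωB97X-D/def2-SVP//B3LYP-D3(BJ)/def2-SVP in the gas phase and a barrier is counted from the reactant at its lowest located minimum, unless something else is named. The climb comes out as a barrier of 7.8 kcal/mol at ωB97X-D/def2-SVP//B3LYP-D3(BJ)/def2-SVP in the gas phase, in electronic energy, above the reactant at its lowest located minimum.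

Where does the step end? The aminoborane comes with a -26.8 kcal/mol reaction energy at ωB97X-D/def2-SVP//B3LYP-D3(BJ)/def2-SVP in the gas phase, in electronic energy, between the reactant and the product, each at its lowest located minimum.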